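`C[C:1]#[N+:6][S-:3].CO[C:8]1=[CH:4]CCCC1=O`

Look at what sits on the reacting atoms. C8 carries a methoxy group and is bonded to the ketone carbon of the ring, while C4 carries one hydrogen. In the other partner, C1 carries a methyl group, and N6 stands between C1 and S3, with a formal plus charge on N6 and a formal minus charge on S3. Here is the step as drawn: `C[C:1]#[N+:6][S-:3].CO[C:8]1=[CH:4]CCCC1=O>>CO[C@:8]12C(=O)CCC[C@H:4]1[S:3][N:6]=[C:1]2C`. As drawn, from left to right, this step is a 1,3-dipolar cycloaddition of a nitrile sulfide to an alkene. You can see that two bonds form, C1-C8 and S3-C4. C8-C4 drops to a single bond, and C1-N6 drops to a double bond. The product has a new five-membered ring fused to the six-membered ketone ring.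

What would you guess from these structures alone? The forecaster reasoned that the dipole should be a fragile and willing partner with a weak sulfur-nitrogen linkage. It reasoned that the methoxy group on C8 would push electron density into the double bond and that the ketone would pull it out. The forecaster expected the new quaternary centre and the lost enone conjugation to work against a low barrier. It concluded that the barrier should lie a little above that of a nitrile sulfide adding to a simple terminal alkene. For the whole step the forecaster reasoned that two sigma bonds would replace two pi bonds at small cost from the poor pi bonding to sulfur. It expected the new quaternary centre and the cis-fused bicycle to offset part of that gain. It concluded that the step should be strongly exothermic.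

So how high is the climb? Throughout, the level is ωB97M-V/def2-TZVP//B3LYP-D3(BJ)/def2-SVP in the gas phase and the energies are given in electronic energy, unless something else is named; a barrier is counted from the separated molecules. The calculation finds a barrier of 9.8 kcal/mol in electronic energy above the separated molecules at ωB97M-V/def2-TZVP//B3LYP-D3(BJ)/def2-SVP in the gas phase. On that value, the blind forecast of 14.0 kcal/mol for the barrier in electronic energy above the separated molecules at ωB97M-V/def2-TZVP//B3LYP-D3(BJ)/def2-SVP in the gas phase came out 4.2 kcal/mol too high.

Where does the count start, though? The two partners can also sit in a complex, and from that minimum the same saddle point stands at a barrier of 21.9 kcal/mol in electronic energy above the complex of the two partners at ωB97M-V/def2-TZVP//B3LYP-D3(BJ)/def2-SVP in the gas phase. How far apart do the two zeros lie on the geometries' own footing? Counted from the complex of the two partners the barrier in electronic energy at B3LYP-D3(BJ)/def2-SVP in the gas phase is 14.9 kcal/mol higher than counted from the separated molecules. Keep basis-set superposition in mind: with a double-zeta basis, partners that sit close use each other's basis functions, so the complex and the saddle point both come out a few kcal/mol too low relative to the separated molecules.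

Now keep the geometries and change the method. With the saddle point and the minima on both sides kept as optimised at B3LYP-D3(BJ)/def2-SVP, the barrier in electronic energy above the separated molecules in the gas phase comes to 4.9 kcal/mol at B3LYP-D3(BJ)/def2-SVP, 8.6 kcal/mol at B3LYP-D3(BJ)/def2-TZVP, 9.6 kcal/mol at M06-2X/6-31G(d), 11.7 kcal/mol at M06-2X/def2-TZVP and 9.8 kcal/mol at ωB97M-V/def2-TZVP. What are the shifts? Take the basis set alone: going from B3LYP-D3(BJ)/def2-SVP to B3LYP-D3(BJ)/def2-TZVP//B3LYP-D3(BJ)/def2-SVP, in electronic energy in the gas phase, raises the barrier, counted from the separated molecules, by 3.6 kcal/mol. Now a different functional: going from B3LYP-D3(BJ)/def2-SVP to M06-2X/6-31G(d)//B3LYP-D3(BJ)/def2-SVP, in electronic energy in the gas phase, raises the barrier, counted from the separated molecules, by 4.7 kcal/mol. The third shift completes the set: going from B3LYP-D3(BJ)/def2-SVP to M06-2X/def2-TZVP//B3LYP-D3(BJ)/def2-SVP, in electronic energy in the gas phase, raises the barrier, counted from the separated molecules, by 6.7 kcal/mol.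

Where does the step lead? The path ends with a -28.7 kcal/mol reaction energy in electronic energy between the minima at the two ends of the path at ωB97M-V/def2-TZVP//B3LYP-D3(BJ)/def2-SVP in the gas phase. The same two minima show a -18.3 kcal/mol reaction energy in electronic energy between the minima at the two ends of the path at B3LYP-D3(BJ)/def2-SVP in the gas phase. The separate molecules give a -42.1 kcal/mol reaction energy in electronic energy between the separate, relaxed molecules of the two sides at ωB97M-V/def2-TZVP//B3LYP-D3(BJ)/def2-SVP in the gas phase. The blind forecast of -42.0 kcal/mol for the reaction energy in electronic energy between the separate, relaxed molecules of the two sides at ωB97M-V/def2-TZVP//B3LYP-D3(BJ)/def2-SVP in the gas phase came out 0.1 kcal/mol too high, which counts as a hit.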